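`[Au+:3]<-1(<-[C:5](#[C:1]1C)c1c(c(ccc1)-c1scc(O)c(=O)[n:2]1)[NH2:7])<-[C:6]1N(C=CN1c1c(cccc1C(C)C)C(C)C)c1c(cccc1C(C)C)C(C)C`

A: The organic partner is an aryl alkyne, held side-on on gold Au3 through C5 and C1, with a methyl group on C1: `[Au+:3]<-1(<-[C:5](#[C:1]1C)c1c(c(ccc1)-c1scc(O)c(=O)[n:2]1)[NH2:7])<-[C:6]1N(C=CN1c1c(cccc1C(C)C)C(C)C)c1c(cccc1C(C)C)C(C)C>>[Au:3](<-[C:6]1N(c2c(cccc2C(C)C)C(C)C)C=CN1c1c(C(C)C)cccc1C(C)C)[C:5]1c2cccc(c2[NH2+:7][C:1]=1C)-c1[n:2]c(c(cs1)O)=O`.

B: The structures and energies were taken from a neural network potential, OrbMol v2. The aryl ring bears the amine N7, with H7 on it, on the carbon next to the alkyne. The following ring carbon holds a six-membered ring with sulfur, N2, a hydroxyl and a carbonyl.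

A: What else sits on the metal?

B: At the start Au3 bears a bis(diisopropylphenyl) imidazolylidene carbene. The complex bears one positive charge in all, with no counterion.

A: What happens here is the attack of an ortho heteroatom on an aryl alkyne bound to gold.

B: Which atoms move?

A: As drawn, C1-N7 forms while Au3-C1 breaks. The end holds a five-membered ring of N7, C1, C5 and two aryl carbons, with gold on C5.

B: How far along is the saddle point?

A: C1-N7 runs from 2.29 Å at the transition state to 1.50 Å at the end. Au3-C1 is 2.24 Å at the start, 2.63 Å in the transition structure and 3.07 Å at the end.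

B: And the hold on C5?

A: At the saddle point Au3-C5 reads 2.08 Å; it is 2.23 Å at the start and 2.04 Å at the end. The angle Au3-C5-C1 passes from 74° through 101° at the saddle point to 130°.

B: What becomes of the alkyne link?

A: C5-C1 measures 1.26 Å at the saddle, against 1.23 Å at the start and 1.34 Å at the end.

B: Does the carbene stay put?

A: At the start Au3-C6 is 2.03 Å, at the saddle point 2.03 Å, at the end 2.04 Å. The angle C6-Au3-C5 runs from 180° at the transition state to 174° at the end.

B: What of H7 and N2?

A: The distance H7···N2 moves from 1.9 Å through 2.0 Å at the saddle point to 2.3 Å.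

B: What does the step cost?

A: OrbMol v2 imitates ωB97M-V/def2-TZVPD; a small network trained at that level on like steps corrected the electronic energies.

B: Zero-point energy is left out of the electronic energies.

A: Gas-phase electronic energy is meant, counted from the starting minimum, save where noted. The step makes a climb of 14.2 kcal/mol in electronic energy to the saddle point. A single starting conformer lies behind the barrier.

B: It also carries a return barrier of 25.4 kcal/mol in electronic energy. The step ends 11.2 kcal/mol below its start in electronic energy.

A: And the free energy?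

B: The step has a free energy barrier of 16.1 kcal/mol at 298 K and one atmosphere (low modes after Grimme), and the free energy of the step at 298 K comes to -6.3 kcal/mol. The thermal terms stem from the potential without the correction.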